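On seeing `N#Cc1cccc([C:8]2=[C:6](C#N)[C:1](=[O:10])[C:7](=[O:4])[O:3]2)c1>>N#Cc1cccc([C:8]([C:6](C#N)=[C:1]=[O:10])=[O:3])c1.[C-:7]#[O+:4]`, the forecaster thought of a five-membered ring with two adjacent carbonyls that would give up one of its carbons. The step drawn here, read from left to right, is a loss of carbon monoxide from a furan-2,3-dione to an alpha-oxoketene.

Read the drawing atom by atom. The ring holds O3, C7, C1, C6 and C8. C7 carries the carbonyl oxygen O4 and is bonded to O3 and to C1. C1 carries the carbonyl oxygen O10. C6 bears a cyano group, and C8 bears the cyanophenyl ring and is double-bonded to C6. Two bonds break, O3-C7 and C7-C1. C7 leaves with O4 as carbon monoxide, and C7-O4 rises to a triple bond. What remains is an open chain. In it, O3-C8 rises to a double bond, C6-C8 drops to a single bond and C1-C6 rises to a double bond. C1 ends as the middle carbon of the ketene, with O10 on one side and C6 on the other, and C8 ends as a ketone carbon bearing the aryl ring. The aryl ring and both cyano groups pass through the drawing unchanged.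

The forecaster reasoned that both bonds at C7 would have to stretch in one transition state, and that this stretching would set the height of the barrier. It thought that conjugation of the cyano group and the aryl ring with the new ketene and ketone should ease the climb somewhat. For the lengths, the forecaster judged C7-C1 to be the weaker bond. That bond should stretch the furthest, while O3-C7 should stay clearly shorter. The forecaster argued that both bonds would be partly broken at the transition state and that the ketene and ketone would be only partly formed. It concluded that the transition state would sit central on the path.

Now the structures themselves. The path has a single stage, and it passes through a saddle point with a single imaginary frequency of 165i cm-1. The calculation starts from O3-C7 at 1.40 Å at the reactant end of the path and C7-C1 at 1.55 Å. The optimised structure at the top of the path has O3-C7 at 2.20 Å at the transition state. The forecast of 1.80 Å for O3-C7 was 0.40 Å too short. The carbon-carbon bond to the leaving carbon comes to C7-C1 at 2.17 Å. The forecast of 2.10 Å for C7-C1 was 0.07 Å too short, which counts as a hit.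

How far has each bond travelled at that point? Charges are IAO charges and bond orders are Wiberg bond orders in the IAO basis, at B3LYP-D3(BJ)/def2-SVP. O3-C7 has covered 83% of the way to its product bond order at the transition state, and C7-C1 has covered 67% of the way to its product bond order. On average the two breaking bonds stand at 75% of their change in bond order. The blind forecast that the transition state would be central does not hold: the transition state is late.

Which of the two moves sooner along the way? Along the path O3-C7 changes before C7-C1, and at the transition state, O3-C7 is further along than C7-C1. The bond order of C7-C1 at the transition state, 0.29, is larger than that of O3-C7, 0.17. Of the stretching of the two breaking bonds in the imaginary mode, C7-C1 makes up 69%. The structure has a synchronicity of 0.89 at the transition state.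

What does the rest of the molecule do meanwhile? The open chain has O3-C8 with a bond order of 1.67 at the transition state, C6-C8 with a bond order of 1.09 and C1-C6 with a bond order of 1.37. The leaving carbon has C7-O4 with a bond order of 2.45, and the ketene end has C1-O10 with a bond order of 2.05. For the leaving carbon, the calculation sets C7 with a charge of 0.47 e at the reactant end of the path beside C7 with a charge of 0.25 e at the transition state. The neighbouring ring carbon offers the same pairing, C1 with a charge of 0.31 e at the reactant end of the path beside C1 with a charge of 0.47 e at the transition state.

Then the energy. For everything that comes now, energies are given in electronic energy at ωB97M-V/def2-TZVP//B3LYP-D3(BJ)/def2-SVP in the gas phase and a barrier is counted from the reactant at its lowest located minimum, unless something else is named. The step as a whole carries a reaction energy of 15.9 kcal/mol at ωB97M-V/def2-TZVP//B3LYP-D3(BJ)/def2-SVP in the gas phase, in electronic energy, between the separate, relaxed molecules of the two sides. The surroundings come next. At B3LYP-D3(BJ)/def2-SVP, in electronic energy, the SMD (solvation model based on density) continuum model of toluene in place of the gas phase raises the barrier, counted from the reactant at its lowest located minimum, by 2.8 kcal/mol. At B3LYP-D3(BJ)/def2-SVP, in electronic energy, the SMD (solvation model based on density) continuum model of acetonitrile in place of the gas phase raises the barrier, counted from the reactant at its lowest located minimum, by 4.4 kcal/mol.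

How high is the climb in the gas phase? Level after level on the same structures (the saddle point and the minima on both sides, from B3LYP-D3(BJ)/def2-SVP), the barrier in electronic energy above the reactant at its lowest located minimum in the gas phase reads 31.2 kcal/mol at B3LYP-D3(BJ)/def2-SVP, 30.9 kcal/mol at M06-2X/6-31G(d), 34.8 kcal/mol at PBE0-D3(BJ)/def2-TZVP, 29.5 kcal/mol at ωB97X-D/6-311+G(d,p) and 27.9 kcal/mol at ωB97M-V/def2-TZVP. The blind forecast of 33.0 kcal/mol for the barrier in electronic energy above the reactant at its lowest located minimum at ωB97M-V/def2-TZVP//B3LYP-D3(BJ)/def2-SVP in the gas phase was 5.1 kcal/mol too high.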